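The bonds to be made and broken stand in the labelled reaction `CC(C)C[C@:1]1(C)[CH:7]=[CH:2][C:9]1=O>>CC(C)C/[C:1](C)=[CH:7]\[CH:2]=[C:9]=O`. C9-C1 breaks, and with it the four-membered ring of C1, C7, C2 and C9 opens. C7-C1 rises to a double bond, C2-C7 drops to a single bond, and C9-C2 rises to a double bond. C9 keeps its oxygen, and C1 keeps its methyl group and its isobutyl group. As drawn, from left to right, this step is an electrocyclic ring opening of a cyclobutenone to a vinylketene.

The saddle point and the minima on both sides were optimised at B3LYP-D3(BJ)/def2-SVP; every other level below is a single point on those geometries. Two questions are open. How high does the saddle point stand above the reactant, and where does the product lie relative to it? And how far do those two numbers differ from one level to another? The level is B3LYP-D3(BJ)/def2-SVP in the gas phase and the energies are given in electronic energy, unless something else is named; a barrier is counted from the reactant at its lowest located minimum.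

Start from the geometry's own level, where the step has a barrier of 26.8 kcal/mol in electronic energy above the reactant at its lowest located minimum at B3LYP-D3(BJ)/def2-SVP in the gas phase. Its two ends are separated by a reaction energy in electronic energy between the reactant and the product, each at its lowest located minimum at B3LYP-D3(BJ)/def2-SVP in the gas phase that comes to -7.4 kcal/mol.

The basis set is the next thing to change, while the functional stays. The calculation now gives a barrier of 26.6 kcal/mol in electronic energy above the reactant at its lowest located minimum at B3LYP-D3(BJ)/6-31G(d)//B3LYP-D3(BJ)/def2-SVP in the gas phase. For the two ends it finds a reaction energy in electronic energy between the reactant and the product, each at its lowest located minimum at B3LYP-D3(BJ)/6-31G(d)//B3LYP-D3(BJ)/def2-SVP in the gas phase that comes to -6.4 kcal/mol. Going from B3LYP-D3(BJ)/def2-SVP to B3LYP-D3(BJ)/6-31G(d)//B3LYP-D3(BJ)/def2-SVP, in electronic energy in the gas phase, moves the barrier, counted from the reactant at its lowest located minimum, by 0.2 kcal/mol, which counts as about the same.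

Still on this basis set, the step carries a barrier of 26.7 kcal/mol in electronic energy above the reactant at its lowest located minimum at B3LYP/6-31G(d)//B3LYP-D3(BJ)/def2-SVP in the gas phase. Its ends come out with a reaction energy in electronic energy between the reactant and the product, each at its lowest located minimum at B3LYP/6-31G(d)//B3LYP-D3(BJ)/def2-SVP in the gas phase that comes to -6.2 kcal/mol. Going from B3LYP-D3(BJ)/def2-SVP to B3LYP/6-31G(d)//B3LYP-D3(BJ)/def2-SVP, in electronic energy in the gas phase, moves the barrier, counted from the reactant at its lowest located minimum, by 0.1 kcal/mol, which counts as about the same.

Now the basis set stays and the functional changes, and the step shows a barrier of 30.6 kcal/mol in electronic energy above the reactant at its lowest located minimum at M06-2X/6-31G(d)//B3LYP-D3(BJ)/def2-SVP in the gas phase. Between its ends stands a reaction energy in electronic energy between the reactant and the product, each at its lowest located minimum at M06-2X/6-31G(d)//B3LYP-D3(BJ)/def2-SVP in the gas phase that comes to -3.4 kcal/mol. Going from B3LYP-D3(BJ)/def2-SVP to M06-2X/6-31G(d)//B3LYP-D3(BJ)/def2-SVP, in electronic energy in the gas phase, raises the barrier, counted from the reactant at its lowest located minimum, by 3.8 kcal/mol.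

With this functional kept and the basis set changed once again, the saddle point stands at a barrier of 29.5 kcal/mol in electronic energy above the reactant at its lowest located minimum at M06-2X/def2-TZVP//B3LYP-D3(BJ)/def2-SVP in the gas phase. The two ends have a reaction energy in electronic energy between the reactant and the product, each at its lowest located minimum at M06-2X/def2-TZVP//B3LYP-D3(BJ)/def2-SVP in the gas phase that comes to -5.9 kcal/mol. Going from B3LYP-D3(BJ)/def2-SVP to M06-2X/def2-TZVP//B3LYP-D3(BJ)/def2-SVP, in electronic energy in the gas phase, raises the barrier, counted from the reactant at its lowest located minimum, by 2.7 kcal/mol.

The final level returns to the opening basis set with a different functional, and there the step is found with a barrier of 32.2 kcal/mol in electronic energy above the reactant at its lowest located minimum at ωB97X-D/def2-SVP//B3LYP-D3(BJ)/def2-SVP in the gas phase. Reactant and product are separated by a reaction energy in electronic energy between the reactant and the product, each at its lowest located minimum at ωB97X-D/def2-SVP//B3LYP-D3(BJ)/def2-SVP in the gas phase that comes to -2.0 kcal/mol. Going from B3LYP-D3(BJ)/def2-SVP to ωB97X-D/def2-SVP//B3LYP-D3(BJ)/def2-SVP, in electronic energy in the gas phase, raises the barrier, counted from the reactant at its lowest located minimum, by 5.4 kcal/mol.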